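Which groups sit on the reacting atoms of `Clc1cccc(-c2cc[c:6]([N+:5]#[C-:9])cc2)c1>>Clc1cccc(-c2cc[c:6]([C:9]#[N:5])cc2)c1`? On the left, the ring carbon C6 carries the isocyano group through N5, and C9 is the terminal carbon of that group. As drawn, N5 bears a formal positive charge and C9 a formal negative one. The step drawn here, read from left to right, is a rearrangement of an isocyanide to a nitrile.

What is each molecule? The reactant, `[C-:9]#[N+:5][c:6]1ccc(-c2cccc(Cl)c2)cc1`, is a biaryl made of two benzene rings joined by a single bond. The isocyano group stands para to that ring-to-ring bond on its own ring, and the other ring has a chlorine meta to the same bond. The product, `[N:5]#[C:9][c:6]1ccc(-c2cccc(Cl)c2)cc1`, is an isomer of the reactant, a nitrile whose cyano group stands at C6.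

Where is the chlorine relative to the reacting atoms? It stands on the other ring, and the ring-to-ring bond lies between it and C6.

Which bonds differ between the two sides? Two bonds change, and both end at C6. C6-C9 forms, and C6-N5 breaks.

What becomes of the two atoms of the group? On the right of the arrow, C9 is the atom attached to the ring and N5 is the terminal atom. The formal charges on both atoms are gone on that side.

The geometries, the harmonic frequencies and the energies all come from one level, B3LYP-D3(BJ)/def2-SVP in the gas phase; for both reaction energies the reactant side's energy is taken off the product side's: a difference between the reactant and the product, each at its lowest located minimum; the class is one in which one molecule becomes another; free energies are for ideal gases at 298.15 K, each species at 1 atm.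

This step's reaction energy: -19.3 kcal/mol in electronic energy, -18.9 kcal/mol in free energy; the correction is +0.4 kcal/mol.

The number of molecules stays the same, so translation and nearly all rotation carry over: the entropy term alone comes to +0.1 kcal/mol; the rest of the correction, +0.3 kcal/mol, is zero-point energy and thermal enthalpy.

Class aside, over 14,077 computed steps in which one molecule becomes another, none larger than 26 non-hydrogen atoms, around a median of 0.0 kcal/mol, four in five of the corrections lie from -1.7 kcal/mol to +2.8 kcal/mol; for a step whose class is not counted, that gives: the electronic reaction energy as it stands, margin 2.8 kcal/mol.

Set apart as this class, 192 counted steps show a median correction of +0.4 kcal/mol, with +0.1 kcal/mol to +0.5 kcal/mol for four in five; this step's own correction lies inside that range.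

To estimate the reaction energy in free energy of a further step of this class, add 0.4 kcal/mol to its electronic reaction energy and allow 0.3 kcal/mol, as far as that range reaches from the median; both margins are on the correction between the two kinds of energy, neither on the level's own error.

On this step the coarser rule adds nothing: -19.3 kcal/mol against -18.9 kcal/mol computed, 0.4 kcal/mol apart, inside the coarser rule's margin of 2.8 kcal/mol.

With the class's median, -19.3 kcal/mol plus 0.4 kcal/mol, the estimate for this step, -18.9 kcal/mol, meets the computed value to the tenth; the nearer estimate is the class's.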